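`CC(C)[C:9]#[N+:1][O-:3].C/[CH:4]=[CH:8]/C>>CC(C)[C:9]1=[N:1][O:3][C@H:8](C)[C@H:4]1C`

`CC(C)[C:9]#[N+:1][O-:3].C/[CH:4]=[CH:8]/C=O>>CC(C)[C:9]1=[N:1][O:3][C@@H:8](C=O)[C@@H:4]1C`

The two reactions shown share their class: either one, taken from left to right as drawn, is a 1,3-dipolar cycloaddition of a nitrile oxide to an alkene.

Both reactions start from the same nitrile oxide, `CC(C)[C:9]#[N+:1][O-:3]`: an isopropyl group on C9, then the chain C9, N1, O3, with a formal positive charge on N1 and a formal negative charge on O3. Beside it on each left-hand side stands an alkene with a double bond C4-C8 and a methyl group on C4. The right-hand side of each member is one molecule, a five-membered ring of C9, N1, O3, C8 and C4. Two bonds form, the same in both members: C9-C4 and O3-C8. C4-C8 drops to a single bond. C9-N1, a triple bond on the left-hand side, stands as a double bond in the ring. The formal charges on N1 and O3 are gone, and C4 and C8 are stereocentres on the right-hand side. The one group that changes from one member to the other is the group on C8: a methyl group in the methyl member, a formyl group in the formyl member. On the left-hand side it sits directly on C8, an atom of the double bond; on the right-hand side it sits on that same atom, now a ring carbon bonded to O3.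

Gas phase and electronic energy are common to the four reaction energies; one definition serves both members: right-hand side less left-hand side, taken between the separate, relaxed molecules of the two sides; which member has the lower, that is the more negative, reaction energy is said only for differences above 1.0 kcal/mol; the structures of reactants and products were optimised once, at B3LYP-D3(BJ)/def2-SVP, and both levels use them.

At B3LYP-D3(BJ)/def2-SVP, -43.2 kcal/mol is computed as the reaction energy of the methyl member, -37.1 kcal/mol as that of the formyl member; the methyl member's reaction energy is the lower of the two, by 6.1 kcal/mol.

For the reaction energy at ωB97M-V/def2-TZVP the calculation returns -49.5 kcal/mol for the methyl member and -44.2 kcal/mol for the formyl member, so that the methyl member lies 5.3 kcal/mol lower.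

Subtracting the methyl member's reaction energy from the formyl member's gives the energy of a formal exchange: the formyl member's reaction forwards, the methyl member's backwards.

The methyl member's reaction energy shifts by -6.3 kcal/mol between B3LYP-D3(BJ)/def2-SVP and ωB97M-V/def2-TZVP; the formyl member's shifts by -7.1 kcal/mol: the difference goes from +6.1 kcal/mol to +5.3 kcal/mol, a change of 0.8 kcal/mol.

In this class, where 865 pairs of 961 reactions are counted, 0.5 kcal/mol is the median size of a difference's change, 7.1 kcal/mol that of a reaction energy's shift; in eight pairs out of ten the change is 1.1 kcal/mol or less; 624 pairs can be ranked at B3LYP-D3(BJ)/def2-SVP, and at ωB97M-V/def2-TZVP the ranking is unchanged in 542, reversed in none and lost, as too close, in 82; this pair was itself counted.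

Looking ahead to the next pair of this class, carry the difference at B3LYP-D3(BJ)/def2-SVP over unchanged; eight times out of ten the difference at ωB97M-V/def2-TZVP lies within 1.1 kcal/mol of that; of the 624 ranked pairs the ranking survives in 542; one reaction energy alone shifts by 7.1 kcal/mol in the median, at least double the 0.5 kcal/mol of a difference; the 1.1 kcal/mol reflects how the differences scatter, not how accurate either level is.

Held against that rule, this pair's difference changes by 0.8 kcal/mol, within the rule's 1.1 kcal/mol; the ranking is the same both times: the methyl member lies lower at B3LYP-D3(BJ)/def2-SVP and at ωB97M-V/def2-TZVP.

How often such an estimate holds was counted on some computed cases of the class; for further cases it may hold less often.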